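Student: What happens, atom by atom, when this diazo compound meets this unsaturated aldehyde?

Tutor: Let us read the groups at the reacting atoms off the drawing: `CC[C:1](C)=[N+:5]=[N-:8].O=C[CH:3]=[CH2:4]>>CC[C@:1]1(C)[N:5]=[N:8][CH2:4][C@H:3]1C=O`.

As drawn, from left to right, this step is a 1,3-dipolar cycloaddition of a diazo compound to an alkene.

On the left, the diazo compound has its carbon C1 bearing a methyl group and an ethyl group, and C1 is doubly bonded to N5. N5 carries a formal positive charge, and the terminal N8 carries a formal negative charge. The other molecule is a three-carbon aldehyde. Its double bond joins C3 to C4: C3 bears the formyl group and one hydrogen, and C4 is a methylene end with two hydrogens. On the right stands one molecule, a ring of five atoms running C1, N5, N8, C4, C3 and back to C1. C1-C3 forms, and N8-C4 forms. No bond breaks outright. C1-N5 drops to a single bond, and C3-C4 drops to a single bond. N5 and N8 carry no formal charge in the product. C1 and C3 are drawn there as stereocentres, each with its configuration specified.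

Both levels are run on one set of geometries, from B3LYP-D3(BJ)/def2-SVP; electronic energies in the gas phase are used throughout; each reaction energy is taken between the separate, relaxed molecules of the two sides. For this step the calculation gives a reaction energy of -36.1 kcal/mol at M06-2X/def2-TZVP and of -40.1 kcal/mol at ωB97M-V/def2-TZVP: the reaction energy shifts by -4.0 kcal/mol. Among the 719 steps counted for this class, the median shift is -4.3 kcal/mol and eight of ten fall between -4.9 kcal/mol and -3.6 kcal/mol; among those counted, this step lies inside that span. With a further step of this class in hand, the class's rule gives that step's reaction energy at ωB97M-V/def2-TZVP as the one at M06-2X/def2-TZVP less 4.3 kcal/mol, give or take 0.7 kcal/mol (how far that span reaches from its median); the margin tells how well the one level can stand in for the other in this class, not how accurate either is. Worked on this step, -36.1 kcal/mol less 4.3 kcal/mol makes -40.4 kcal/mol; at ωB97M-V/def2-TZVP the calculation gives -40.1 kcal/mol; the two values lie 0.3 kcal/mol apart, inside the margin.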